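`CN1[CH2:7][CH:5]=[C:1](c2ccc(Br)cc2)[CH2:4]1`

The ring nitrogen carries a methyl group and stands between C4 and C7, C1 carries the bromophenyl ring, and C5 is tied to C1 by the double bond, all as drawn in `CN1[CH2:7][CH:5]=[C:1](c2ccc(Br)cc2)[CH2:4]1>>Cn1[cH:7][cH:5][c:1](-c2ccc(Br)cc2)[cH:4]1.[H][H]`. H7 sits on C7 and H4 sits on C4, so both departing hydrogens stand on carbons next to the nitrogen. Reading across the arrow, H7-H4 forms, H7-C7 breaks and C4-H4 breaks. C7-C5 rises to a double bond, C1-C4 rises to a double bond, and C5-C1 drops to a single bond. The bromophenyl ring stays on C1 and the methyl group stays on the nitrogen.

The step drawn here, read from left to right, is a loss of dihydrogen from a five-membered ring (a 1,4-elimination across the ring).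

A chemist planning around this step wants to know what it costs, and one saddle point can be quoted as several figures. How high is it on the bare energy surface? What becomes of that figure as the vibrations enter? From which minimum does the count begin?

Barriers are counted from the reactant at its lowest located minimum; unless something else is named they are given in electronic energy, in the gas phase, at ωB97M-V/def2-TZVP//B3LYP-D3(BJ)/def2-SVP. On that footing the step needs a barrier in electronic energy above the reactant at its lowest located minimum at ωB97M-V/def2-TZVP//B3LYP-D3(BJ)/def2-SVP in the gas phase that comes to 47.9 kcal/mol.

The first rung on the way up from that bare figure brings in the vibrations. Here the step shows a barrier in electronic energy with zero-point energy above the reactant at its lowest located minimum at ωB97M-V/def2-TZVP//B3LYP-D3(BJ)/def2-SVP in the gas phase that comes to 43.3 kcal/mol. Enthalpy is the next rung. This rung carries a barrier in enthalpy above the reactant at its lowest located minimum at ωB97M-V/def2-TZVP//B3LYP-D3(BJ)/def2-SVP in the gas phase that comes to 42.9 kcal/mol. Free energy comes after that. The step now stands at a barrier in free energy (harmonic, 1 atm) above the reactant at its lowest located minimum at ωB97M-V/def2-TZVP//B3LYP-D3(BJ)/def2-SVP in the gas phase that comes to 43.9 kcal/mol.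

The treatment of low modes after Grimme gives each vibration an entropy between that of a harmonic oscillator and that of a free rotor, closer to the rotor the softer the vibration, while zero-point energy and enthalpy stay harmonic. With this change the step comes with a barrier in free energy (low modes after Grimme, 1 atm) above the reactant at its lowest located minimum at ωB97M-V/def2-TZVP//B3LYP-D3(BJ)/def2-SVP in the gas phase that comes to 43.8 kcal/mol.

The last change is the standard state, taken first with harmonic vibrations. That version gives a barrier in free energy (harmonic, 1 M) above the reactant at its lowest located minimum at ωB97M-V/def2-TZVP//B3LYP-D3(BJ)/def2-SVP in the gas phase that comes to 43.9 kcal/mol. The same change can be made with the soft modes treated after Grimme. The step then carries a barrier in free energy (low modes after Grimme, 1 M) above the reactant at its lowest located minimum at ωB97M-V/def2-TZVP//B3LYP-D3(BJ)/def2-SVP in the gas phase that comes to 43.8 kcal/mol.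

The starting point is the remaining question. For this step the calculation has a barrier in electronic energy above the minimum at the reactant end of the path at ωB97M-V/def2-TZVP//B3LYP-D3(BJ)/def2-SVP in the gas phase that comes to 48.0 kcal/mol.

Where does the step lead? It ends at `Cn1ccc(-c2ccc(Br)cc2)c1` and `[H][H]`, with a 3.1 kcal/mol reaction energy in electronic energy between the minima at the two ends of the path at B3LYP-D3(BJ)/def2-SVP in the gas phase. The same two ends carry a 4.8 kcal/mol reaction energy in electronic energy between the minima at the two ends of the path at ωB97M-V/def2-TZVP//B3LYP-D3(BJ)/def2-SVP in the gas phase.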